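`COC(=O)C[N+:1](=[CH2:6])[O-:9].C[C:7]#[CH:3]`

Let us start from the bonds. C6-C7 forms and O9-C3 forms; those are the two new links between the partners. We write the partners next to each other: `COC(=O)C[N+:1](=[CH2:6])[O-:9]` and `C[C:7]#[CH:3]`. In the one partner, N1 carries a formal positive charge, O9 a formal negative charge, and C6 is a methylene end doubly bonded to N1. N1 also holds a methylene group that leads on to the methyl ester. In the other partner, C7 bears the methyl group and C3 bears a hydrogen, with a triple bond between them.

Now the product, `COC(=O)C[N:1]1[CH2:6][C:7](C)=[CH:3][O:9]1`. We walk round its ring: N1, C6, C7, C3, O9 and back to N1, five members as drawn. C6-N1 drops to a single bond. C7-C3 is drawn double in the product where it was drawn triple in the alkyne. The formal charges on N1 and O9 are gone. The methyl group ends up on the ring carbon next to C6, and O9 sits on the carbon that bears hydrogen.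

At the saddle point the reacting atoms form a ring of five atoms. That leaves us with several questions on the board. Does the path pass through anything on the way, or is it a single passage? Where on the path does the transition state lie? How far have the two new bonds come there, and does one of them outrun the other? How high is the climb?

We need two conventions for this. On how we gauge a bond, by bond order is meant the Wiberg bond order in the IAO basis. On energies, unless something else is named, an energy here is an electronic energy at B3LYP-D3(BJ)/def2-SVP in the gas phase, and a barrier is counted from the complex of the two partners.

On the shape of the profile, the path runs in one stage. We can then walk it from the reactant end to the product end and stop where there is something to see.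

We stop at the top and look at the two gaps that have to close, the one from the methylene carbon to the methyl-bearing carbon and the one from the oxygen to the terminal carbon. In the calculation, at 39% of the stretch of the path in which the bonds change the electronic energy at B3LYP-D3(BJ)/def2-SVP in the gas phase is 15.1 kcal/mol above the complex of the two partners, with C6-C7 at 2.19 Å (bond order 0.34), O9-C3 at 2.13 Å (0.31). As for the position of that point, judged by how far the bond changes have come, the transition state is early. On the question of one bond outrunning the other, C6-C7 and O9-C3 are about equally far along at the transition state. We can also ask where each bond passes its own midpoint: C6-C7 reaches half of its change at 49% of the stretch of the path in which the bonds change, and O9-C3 reaches half of its change at 55% of that stretch.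

Next, the height. The path itself shows a barrier of 15.1 kcal/mol in electronic energy above the complex of the two partners at B3LYP-D3(BJ)/def2-SVP in the gas phase. Re-evaluating the energy on the same geometries yields a barrier of 18.5 kcal/mol in electronic energy above the complex of the two partners at ωB97M-V/def2-TZVP//B3LYP-D3(BJ)/def2-SVP in the gas phase.

What remains is the far side of the hill. There we look at the same two distances again, now as ring bonds of the product, and at the energy of the closed ring relative to where we began. Close to the product end, at 99% of the stretch of the path in which the bonds change the electronic energy at B3LYP-D3(BJ)/def2-SVP in the gas phase is 36.0 kcal/mol below the complex of the two partners, with C6-C7 at 1.55 Å (bond order 0.96), O9-C3 at 1.48 Å (0.96).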